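Student: How high is the barrier of this step, and how far does that number differ from one level of theory to another?

Tutor: Start with the drawing: `COC(=O)[C:3]#[N+:5][N-:6]C.CS[C:4]#[C:7]C>>COC(=O)[c:3]1[n:5][n:6](C)[c:7](C)[c:4]1SC`. On the left, C3 carries the methyl ester group and is triply bonded to N5, which bears the formal plus charge. N6, next to N5, bears the formal minus charge and a methyl group. In the partner, C4 carries the methylthio group, C7 carries a methyl group, and a triple bond joins the two. On the right, C3 is bonded to C4 and N6 is bonded to C7, so two bonds form and a five-membered ring closes in the product. Each substituent stays on its own atom: the ester on C3, the methylthio group on C4, the methyl groups on N6 and C7.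

As drawn, from left to right, this step is a 1,3-dipolar cycloaddition of a nitrile imine to an alkyne.

At the saddle point, the reacting atoms C3, N5, N6, C7 and C4 form a ring of five atoms. That saddle point and the minima on both sides were optimised at B3LYP-D3(BJ)/def2-SVP, and every other level here is a single point on those structures. What, then, does each of the other levels do to the barrier? How high is the barrier at each level? And what is the reaction energy at each?

What follows is electronic energy at B3LYP-D3(BJ)/def2-SVP in the gas phase, with each barrier counted from the separated molecules, wherever nothing else is named.

Take the shifts before the barriers. Of the other levels, begin with the one that keeps the functional and has another basis set. Set against B3LYP-D3(BJ)/def2-SVP, B3LYP-D3(BJ)/def2-TZVP//B3LYP-D3(BJ)/def2-SVP raises the barrier, counted from the separated molecules, by 3.1 kcal/mol; both barriers are in electronic energy in the gas phase. The remaining level has another functional and another basis set as well. Set against B3LYP-D3(BJ)/def2-SVP, M06-2X/6-311+G(d,p)//B3LYP-D3(BJ)/def2-SVP raises the barrier, counted from the separated molecules, by 4.4 kcal/mol; both barriers are in electronic energy in the gas phase.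

Now to your first question, the barriers themselves. With the saddle point and the minima on both sides kept as optimised at B3LYP-D3(BJ)/def2-SVP, the barrier in electronic energy above the separated molecules in the gas phase comes to 5.2 kcal/mol at B3LYP-D3(BJ)/def2-SVP, 8.3 kcal/mol at B3LYP-D3(BJ)/def2-TZVP and 9.6 kcal/mol at M06-2X/6-311+G(d,p).

What remains is the energy between the two sides of the arrow, taken in the same order of levels. The calculation assigns the step a reaction energy of -112.7 kcal/mol between the separate, relaxed molecules of the two sides, in electronic energy at B3LYP-D3(BJ)/def2-SVP in the gas phase. Next comes a reaction energy of -102.7 kcal/mol between the separate, relaxed molecules of the two sides, in electronic energy at B3LYP-D3(BJ)/def2-TZVP//B3LYP-D3(BJ)/def2-SVP in the gas phase. The series closes with a reaction energy of -113.6 kcal/mol between the separate, relaxed molecules of the two sides, in electronic energy at M06-2X/6-311+G(d,p)//B3LYP-D3(BJ)/def2-SVP in the gas phase.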